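Note to self, reading the groups at the reacting atoms in `COC(=O)C[c:7]1[n:5][n:3][cH:2][n:10][n:1]1.CO[C:9]#[CH:8]>>COC(=O)C[C@@:7]12[N:5]=[N:3][C@@H:2]([N:10]=[N:1]1)[CH:8]=[C:9]2OC`: on the tetrazine, C7 carries a methylene joined to a methyl ester group, and C2, opposite C7 in the ring, carries a bare hydrogen. On the alkyne, methoxyacetylene, C9 carries the methoxy group and C8 carries a hydrogen.

The step drawn here, read from left to right, is a Diels-Alder reaction of an azine with an alkyne.

The tetrazine is a six-membered ring, and going round it the atoms run C7, N5, N3, C2, N10, N1. Its four nitrogens stand as two adjacent pairs, N5 with N3 and N1 with N10. The two molecules on the left give one molecule on the right, a bicycle with C7 and C2 as its bridgeheads. Three two-atom bridges span those bridgeheads: N5 and N3, N1 and N10, C9 and C8.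

New on the product side: C7-C9 forms and C2-C8 forms. The methoxy carbon is therefore bonded to the ring carbon with the ester side chain, and the alkyne's hydrogen-bearing carbon to the ring carbon with the bare hydrogen. No connection between two atoms is gone on the product side; the changes among the old bonds are changes of drawn order. N1-N10 rises to a double bond, and so does N5-N3. C7-N1, C7-N5, N10-C2 and N3-C2 each drop to a single bond. C9-C8, a triple bond in the alkyne, is drawn as a double bond in the product. C7 now has the methylene, N1, N5 and C9 as neighbours, and C2 has its hydrogen, N3, N10 and C8.

The two levels differ in how the energy is computed, not in the structures: the geometries are those of B3LYP-D3(BJ)/def2-SVP; all energies are electronic energies in the gas phase; reaction energies are differences between the separate, relaxed molecules of the two sides. This step's reaction energy is -40.3 kcal/mol at B3LYP/def2-SVP and -49.1 kcal/mol at B3LYP-D3(BJ)/def2-SVP; the shift is -8.8 kcal/mol. In this class, with 182 steps counted, the shift has its median at -8.8 kcal/mol; -11.0 kcal/mol to -6.9 kcal/mol holds eight of ten; this step, one of those counted, lies inside that span. With a further step of this class in hand, its reaction energy at B3LYP/def2-SVP less 8.8 kcal/mol stands for the one at B3LYP-D3(BJ)/def2-SVP, usually to within 2.2 kcal/mol, as far as that span reaches from the median; such a margin covers the move from one level to the other and says nothing of the error left at the second. On this step -40.3 kcal/mol less 8.8 kcal/mol gives -49.1 kcal/mol, which is the value computed at B3LYP-D3(BJ)/def2-SVP to the tenth; the rule aside, 8.8 kcal/mol separates the value at B3LYP/def2-SVP from the value at B3LYP-D3(BJ)/def2-SVP.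

How often such an estimate holds was counted on some computed cases of the class; for further cases it may hold less often.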